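`C[Si](C)(C)C[C:1]1=[C:6](F)[C:7](=[O:8])[C:3](=[O:5])[O:10]1>>C[Si](C)(C)C[C:1]([C:6](F)=[C:7]=[O:8])=[O:10].[C-:3]#[O+:5]`

`Fc1ccc([C:1]2=[C:6](F)[C:7](=[O:8])[C:3](=[O:5])[O:10]2)cc1>>[O+:5]#[C-:3].Fc1ccc([C:1](=[O:10])[C:6](F)=[C:7]=[O:8])cc1`

One class holds both reactions shown: taken from left to right as drawn, either one is a loss of carbon monoxide from a furan-2,3-dione to an alpha-oxoketene.

The single change between the two structures is the group on C1: a (trimethylsilyl)methyl group in the (trimethylsilyl)methyl member, a 4-fluorophenyl group in the 4-fluorophenyl member. The left-hand side of each reaction is one molecule with a five-membered ring. That ring runs from C1 through C6, C7, C3 and O10 back to C1; C1 and C6 share a double bond, C6 bears fluorine, and C7 and C3 are carbonyl carbons, with O8 on C7 and O5 on C3. The right-hand side of each reaction is two molecules: carbon monoxide, made up of C3 and O5, and an open-chain alpha-oxoketene, in which C1 is a ketone carbon and C7 is the ketene end. In both members two bonds break, O10-C3 and C3-C7, and the ring is gone. O10-C1 rises to a double bond, C7-C6 rises to a double bond, C6-C1 drops to a single bond, and C3-O5 rises to a triple bond. On each side the changed group sits directly on C1, an atom whose bonds change. In the (trimethylsilyl)methyl member a methylene carbon is bonded to C1, and silicon with its three methyl groups is bonded to that methylene carbon. In the 4-fluorophenyl member a benzene ring carbon is bonded to C1, and the ring fluorine stands opposite that carbon.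

Which member has the lower, that is the more negative, reaction energy is said only for differences above 1.0 kcal/mol; the reaction energies compared are electronic ones, for the gas phase; one definition serves both members: right-hand side less left-hand side, taken between the separate, relaxed molecules of the two sides; the four numbers rest on the structures optimised at B3LYP-D3(BJ)/def2-SVP. For the reaction energy at B3LYP-D3(BJ)/def2-SVP the calculation returns 28.8 kcal/mol for the (trimethylsilyl)methyl member and 31.2 kcal/mol for the 4-fluorophenyl member: the (trimethylsilyl)methyl member is lower in reaction energy by 2.4 kcal/mol. At B3LYP-D3(BJ)/def2-TZVP, 22.9 kcal/mol is computed as the reaction energy of the (trimethylsilyl)methyl member, 25.1 kcal/mol as that of the 4-fluorophenyl member; the (trimethylsilyl)methyl member's reaction energy is the lower of the two, by 2.2 kcal/mol. The 4-fluorophenyl member's reaction energy less the (trimethylsilyl)methyl member's equals the energy of an exchange on paper, in which the 4-fluorophenyl member's reaction runs forwards and the (trimethylsilyl)methyl member's backwards. On going from B3LYP-D3(BJ)/def2-SVP to B3LYP-D3(BJ)/def2-TZVP the reaction energy of the (trimethylsilyl)methyl member shifts by -5.9 kcal/mol, the one of the 4-fluorophenyl member by -6.1 kcal/mol; that takes the difference from +2.4 kcal/mol to +2.2 kcal/mol: a change of 0.2 kcal/mol. For 391 counted pairs from 284 reactions of the class, 0.3 kcal/mol is the median size of a difference's change, 6.5 kcal/mol that of a reaction energy's shift; in eight pairs out of ten the change is 0.7 kcal/mol or less; ranking is possible at B3LYP-D3(BJ)/def2-SVP for 231 pairs: at B3LYP-D3(BJ)/def2-TZVP the ranking comes out the same in 220, opposite in none, too close to call in 11; this pair was itself counted for the class. Looking ahead to the next pair of this class, the difference at B3LYP-D3(BJ)/def2-TZVP can be put equal to the one at B3LYP-D3(BJ)/def2-SVP, a rule that is off by 0.7 kcal/mol or less eight times out of ten; in 220 of the 231 ranked pairs the lower member stays the same; single reaction energies are shifted at least twice as much, 6.5 kcal/mol against 0.3 kcal/mol in the median; whether either level is right in itself, these counts do not say. For this pair the rule is off by 0.2 kcal/mol, a miss within the 0.7 kcal/mol that covers eight pairs in ten; at B3LYP-D3(BJ)/def2-SVP as at B3LYP-D3(BJ)/def2-TZVP, the lower reaction energy belongs to the (trimethylsilyl)methyl member.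

How often such an estimate holds was counted on some computed cases of the class; for further cases it may hold less often.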